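Problem: for the step `[O:2]=[N:1][C:8](=[CH2:3])[NH2:6]>>[O-:2][N+:1](=[C:8]=[CH2:3])[NH2:6]`, how high is the barrier above the reactant, and how long are N6-N1 and C8-N6 at the transition state? The answer is wanted in the following convention. The RGD1 data set reports no path followed from this saddle point at a DFT level; it assigned the saddle point to this reaction with a trained classifier. The saddle point and the energies are the set's: electronic energies at B3LYP-D3/TZVP in the gas phase, each side as the set optimised it. Ours, at B3LYP-D3(BJ)/def2-SVP on the set's geometries, are the bond orders (Wiberg, IAO basis) and the IAO charges.

Solution. In the reactant the amino nitrogen N6 is bonded to C8, which also carries the methylene carbon C3 and the nitroso nitrogen N1. In the product N6 is bonded to N1, and C8 is left with two neighbours, C3 and N1. Between the two pictures C8-N6 breaks and N6-N1 forms. N6, C8 and N1 are the reacting atoms, so the transition state is a ring of three atoms.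

How high is the barrier? The forecaster reasoned that the amino lone pair and the carbon-carbon double bond are conjugated with the nitroso group (mistakenly for the lone pair, which is conjugated with the double bond but only cross-conjugated with the nitroso group), and that this stabilises the reactant and strengthens the bond to be broken. It reasoned that a migrating amino group gets poor assistance, and that charge on the oxygen and an allenic carbon would both be costly. The calculation gives a barrier above the reactant that comes to 85.4 kcal/mol. On the barrier: the blind forecast of 52.0 kcal/mol for the barrier lies 33.4 kcal/mol under the calculated value. The two sides of the step are separated by a 43.2 kcal/mol reaction energy. For the back reaction the calculation gives a 42.3 kcal/mol reverse barrier above the product.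

How long are the two partial bonds? The forecaster reasoned that a triangle over a short bond between C8 and N1 should force both partial bonds to be long. It expected a transition state somewhat like the product, so the forming bond should be the shorter of the two. The saddle point of the calculation shows N6-N1 at 1.91 Å and C8-N6 at 1.99 Å at the transition state. On the forming bond: the forecast of 1.72 Å for N6-N1 is 0.19 Å shorter than the calculated value. On the breaking bond: the forecast of 1.88 Å for C8-N6 is 0.11 Å shorter than the calculated value and counts as a hit. On how far each has changed: N6-N1 has made 46% of its change in bond order, and C8-N6 has made 74% of its change in bond order.

The answer: a barrier of 85.4 kcal/mol above the reactant at B3LYP-D3/TZVP; N6-N1 at 1.91 Å and C8-N6 at 1.99 Å at the transition state.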